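I start with what the forecaster had. It could see the structures, the bonds that change, the level and the medium. It could not see a single number from the calculation. I keep to the same order and read the drawing before anything else.

The step as drawn: `C=C[N:1]=[N+:8]=[N-:3].C[C:2]#[C:7]c1cccnc1>>C=C[n:1]1[n:8][n:3][c:2](C)[c:7]1-c1cccnc1`. The step drawn here, read from left to right, is a 1,3-dipolar cycloaddition of an azide to an alkyne. Partner A is `C=C[N:1]=[N+:8]=[N-:3]`, which bears N1, N3 and N8, and partner B is `C[C:2]#[C:7]c1cccnc1`, which bears C2 and C7.

I go through the atoms. N1 carries the vinyl group. N8 is the middle nitrogen of the chain and N3 is its end. C7 carries the pyridyl ring and C2 carries the methyl group. Two bonds form: N1-C7 and N3-C2. The product holds a five-membered ring.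

Now the forecaster's reasoning. The forecaster expected the azide to bend and both partners to distort before the new bonds could pay for it. The forecaster judged that neither partner was strongly activated, so it guessed the barrier with that in mind. The forecaster reasoned that the pyridyl ring on C7 would end up next to the vinyl group on N1. That neighbourhood should stretch N1-C7 at the transition state. The forecaster thought the pyridyl ring would make C7 the more electrophilic carbon, though that is probably C2, and it mistook N3, paired with C2, for the more nucleophilic end, which in an azide is the substituted nitrogen, N1. On the forecaster's premises, those two biases should not reinforce each other. The forecaster expected N3-C2 to be somewhat shorter than N1-C7. The forecaster concluded that the transition state would be central, with both forming bonds and the distortion incomplete.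

Now I open the calculation. Geometry comes first, one bond at a time. The optimised structure has N1-C7 measuring 2.27 Å at the transition state. The forecast of 2.30 Å for N1-C7 came out 0.03 Å too long, which counts as a hit. Now the other forming bond. The same structure has N3-C2 measuring 2.11 Å. The forecast of 2.17 Å for N3-C2 came out 0.06 Å too long, which counts as a hit. Then I check where these bonds end up. The finished ring has N1-C7 measuring 1.38 Å at the product end of the path and N3-C2 measuring 1.37 Å.

Now the energy, and I fix the convention before any number. Barriers are counted from the separated molecules; unless something else is named they are given in electronic energy, in the gas phase, at ωB97M-V/def2-TZVP//B3LYP-D3(BJ)/def2-SVP. What does it cost to bend the partners? The electronic distortion energy of partner A at B3LYP-D3(BJ)/def2-SVP in the gas phase, 19.6 kcal/mol, is larger than that of partner B, 10.0 kcal/mol. Next comes an electronic interaction energy of -14.7 kcal/mol between the two distorted partners at the transition state at B3LYP-D3(BJ)/def2-SVP in the gas phase. I also check the frontier orbitals. The gap from the HOMO of partner A to the LUMO of partner B at B3LYP-D3(BJ)/def2-SVP, 5.4 eV, and the gap from the HOMO of partner B to the LUMO of partner A at B3LYP-D3(BJ)/def2-SVP, 5.4 eV, are about the same. What does the whole step give? The calculation arrives at a reaction energy of -69.3 kcal/mol in electronic energy between the separate, relaxed molecules of the two sides at ωB97M-V/def2-TZVP//B3LYP-D3(BJ)/def2-SVP in the gas phase. Now the height of the pass. With the saddle point and the minima on both sides kept as optimised at B3LYP-D3(BJ)/def2-SVP, the barrier in electronic energy above the separated molecules in the gas phase comes to 15.0 kcal/mol at B3LYP-D3(BJ)/def2-SVP, 20.8 kcal/mol at B3LYP/6-31G(d), 15.2 kcal/mol at PBE0-D3(BJ)/def2-SVP, 19.6 kcal/mol at ωB97X-D/def2-SVP and 21.2 kcal/mol at ωB97M-V/def2-TZVP. The blind forecast of 28.0 kcal/mol for the barrier in electronic energy above the separated molecules at ωB97M-V/def2-TZVP//B3LYP-D3(BJ)/def2-SVP in the gas phase came out 6.8 kcal/mol too high.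

The look of the transition state is what remains. The charges are IAO charges and the bond orders are of Wiberg's kind, in the IAO basis, at B3LYP-D3(BJ)/def2-SVP. How far have the forming bonds come? In the optimised structure I read an N1-C7 bond order of 0.23 at the transition state and an N3-C2 bond order of 0.32. Inside the partners stand an N8-N3 bond order of 2.11 and a C7-C2 bond order of 2.41. N1-C7 has covered 19% of the way to its product bond order, and N3-C2 has covered 24% of the way to its product bond order. On average the two forming bonds stand at 22% of their change in bond order. The blind forecast that the transition state would be central does not hold: this is an early transition state.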